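In `N#Cc1ccc([C@H:9]([CH:5]=[CH2:6])[O:3][C:1]#[N:2])cc1` the carbon C9 bears four different neighbours: a hydrogen, the ring that carries a cyano group at its para position, the vinyl group made of C5 and C6, and the oxygen O3 of a cyanate group. O3 is joined to C1, and C1 is triply bonded to the terminal nitrogen N2. Counting along C9, O3, C1, N2, C6 and C5 gives six atoms, and at the transition state these reacting atoms form a ring of six. In the product `N#Cc1ccc(/[CH:9]=[CH:5]\[CH2:6][N:2]=[C:1]=[O:3])cc1` N2-C6 forms and O3-C9 breaks. C9-C5 rises to a double bond next to the ring, C5-C6 drops to a single bond, and C1 ends up doubly bonded to both N2 and O3.

From the structures alone the forecaster reasoned that the change from a cyanate to an isocyanate should release much energy. It reasoned that the new alkene beside the ring should add to this, while its cis geometry would take a part back. The exchange of a benzylic bond to oxygen for an ordinary bond to nitrogen was thought to cost something as well. For the barrier the forecaster argued that the ring should support positive character at C9 as its bond to oxygen opens, and that the cyano group would weaken this support. It reasoned that attack at a terminal methylene should be easy. The forecaster thought that the stability of the product would already be felt at the saddle point.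

An energy needs its convention: barriers are counted from the minimum at the reactant end of the path; unless something else is named they are given in electronic energy, in the gas phase, at ωB97M-V/def2-TZVP//B3LYP-D3(BJ)/def2-SVP. For this saddle point the calculation gives a 17.0 kcal/mol barrier in electronic energy above the minimum at the reactant end of the path at ωB97M-V/def2-TZVP//B3LYP-D3(BJ)/def2-SVP in the gas phase. The blind forecast of 23.0 kcal/mol for the barrier in electronic energy above the minimum at the reactant end of the path at ωB97M-V/def2-TZVP//B3LYP-D3(BJ)/def2-SVP in the gas phase lies 6.0 kcal/mol over the calculated value. Between the two ends of the path stands a reaction energy in electronic energy between the minima at the two ends of the path at ωB97M-V/def2-TZVP//B3LYP-D3(BJ)/def2-SVP in the gas phase that comes to -28.1 kcal/mol. On that quantity, the blind forecast of -25.0 kcal/mol for the reaction energy in electronic energy between the minima at the two ends of the path at ωB97M-V/def2-TZVP//B3LYP-D3(BJ)/def2-SVP in the gas phase lies 3.1 kcal/mol over the calculated value.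

The same saddle point carries other numbers at other levels: on the geometries optimised at B3LYP-D3(BJ)/def2-SVP, the saddle point's and those of the minima on both sides, the barrier in electronic energy above the minimum at the reactant end of the path in the gas phase comes to 11.1 kcal/mol at B3LYP-D3(BJ)/def2-SVP, 19.1 kcal/mol at M06-2X/def2-TZVP, 14.7 kcal/mol at PBE0-D3(BJ)/def2-SVP, 16.3 kcal/mol at ωB97X-D/def2-TZVP and 17.0 kcal/mol at ωB97M-V/def2-TZVP. Each can be referred to the level of the geometry. Set against B3LYP-D3(BJ)/def2-SVP, PBE0-D3(BJ)/def2-SVP//B3LYP-D3(BJ)/def2-SVP raises the barrier, counted from the minimum at the reactant end of the path, by 3.6 kcal/mol, both in electronic energy in the gas phase. Set against B3LYP-D3(BJ)/def2-SVP, ωB97X-D/def2-TZVP//B3LYP-D3(BJ)/def2-SVP raises the barrier, counted from the minimum at the reactant end of the path, by 5.2 kcal/mol, both in electronic energy in the gas phase. Set against B3LYP-D3(BJ)/def2-SVP, M06-2X/def2-TZVP//B3LYP-D3(BJ)/def2-SVP raises the barrier, counted from the minimum at the reactant end of the path, by 8.0 kcal/mol, both in electronic energy in the gas phase.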